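In `O=[C:9]1[C@@H:6]2C[C@@H](c3cccc(C(F)(F)F)c3)[C@@H:2]([CH:1]=[CH:3]2)[O:5]1` the carbonyl carbon C9 sits on C6 and the ring oxygen O5 sits on C2. O5 and C9 are bonded to each other, so these two atoms form a bridge between C2 and C6. The double bond of the reactant lies between C1 and C3, with C1 attached to C2 and C3 attached to C6. The other ring neighbour of C6 is a methylene group. The other ring neighbour of C2 is a saturated carbon bearing a phenyl ring with a trifluoromethyl group.

What has to change? As drawn, the step is `O=[C:9]1[C@@H:6]2C[C@@H](c3cccc(C(F)(F)F)c3)[C@@H:2]([CH:1]=[CH:3]2)[O:5]1>>O=[C:9]=[O:5].FC(F)(F)c1cccc([C@@H]2C[CH:6]=[CH:3][CH:1]=[CH:2]2)c1`.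

As drawn, from left to right, this step is a retro-Diels-Alder loss of carbon dioxide from the bicyclic adduct of a 2-pyrone and an alkene.

Two bonds break, C6-C9 and C2-O5. In the drawn products O5-C9 rises to a double bond, C6-C3 and C1-C2 each rise to a double bond, and C3-C1 drops to a single bond.

How high should the climb be, and where should it lead? The forecaster reasoned that two sigma bonds would have to stretch before the new pi bonds could compensate. The forecaster judged that the aryl group would be a spectator. The forecaster expected the step to release energy. It argued that the stability of carbon dioxide and the conjugation of the new diene would outweigh the sigma bonds lost.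

Now the height itself. Energies are given in electronic energy at ωB97M-V/def2-TZVP//B3LYP-D3(BJ)/def2-SVP in the gas phase, unless something else is named, and a barrier is counted from the reactant at its lowest located minimum. Reaching the saddle point takes a barrier of 38.9 kcal/mol in electronic energy above the reactant at its lowest located minimum at ωB97M-V/def2-TZVP//B3LYP-D3(BJ)/def2-SVP in the gas phase.

The blind forecast of 32.0 kcal/mol for the barrier in electronic energy above the reactant at its lowest located minimum at ωB97M-V/def2-TZVP//B3LYP-D3(BJ)/def2-SVP in the gas phase was 6.9 kcal/mol too low.

From where is that climb counted? A second starting point lies on the path itself, and the count from there gives a barrier of 38.8 kcal/mol in electronic energy above the minimum at the reactant end of the path at ωB97M-V/def2-TZVP//B3LYP-D3(BJ)/def2-SVP in the gas phase.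

What do other levels make of the same geometries? The barrier in electronic energy above the reactant at its lowest located minimum in the gas phase, always with the saddle point and the minima on both sides as optimised at B3LYP-D3(BJ)/def2-SVP, comes to 31.8 kcal/mol at B3LYP-D3(BJ)/def2-SVP, 31.0 kcal/mol at B3LYP-D3(BJ)/6-31G(d), 29.2 kcal/mol at B3LYP-D3(BJ)/def2-TZVP, 36.8 kcal/mol at ωB97X-D/def2-TZVP and 38.9 kcal/mol at ωB97M-V/def2-TZVP. Keeping to one functional, going from B3LYP-D3(BJ)/def2-SVP to B3LYP-D3(BJ)/6-31G(d)//B3LYP-D3(BJ)/def2-SVP, in electronic energy in the gas phase, moves the barrier, counted from the reactant at its lowest located minimum, by 0.8 kcal/mol, which counts as about the same, and going from B3LYP-D3(BJ)/def2-SVP to B3LYP-D3(BJ)/def2-TZVP//B3LYP-D3(BJ)/def2-SVP, in electronic energy in the gas phase, lowers the barrier, counted from the reactant at its lowest located minimum, by 2.6 kcal/mol. With a change of functional, going from B3LYP-D3(BJ)/def2-SVP to ωB97X-D/def2-TZVP//B3LYP-D3(BJ)/def2-SVP, in electronic energy in the gas phase, raises the barrier, counted from the reactant at its lowest located minimum, by 5.0 kcal/mol.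

Where does the step lead? The step has a reaction energy in electronic energy between the minima at the two ends of the path at ωB97M-V/def2-TZVP//B3LYP-D3(BJ)/def2-SVP in the gas phase that comes to -5.2 kcal/mol. The step shows a reaction energy in electronic energy between the minima at the two ends of the path at B3LYP-D3(BJ)/def2-SVP in the gas phase that comes to -8.3 kcal/mol. The step ends with a reaction energy in electronic energy between the separate, relaxed molecules of the two sides at ωB97M-V/def2-TZVP//B3LYP-D3(BJ)/def2-SVP in the gas phase that comes to -1.9 kcal/mol.

The blind forecast of -15.0 kcal/mol for the reaction energy in electronic energy between the separate, relaxed molecules of the two sides at ωB97M-V/def2-TZVP//B3LYP-D3(BJ)/def2-SVP in the gas phase was 13.1 kcal/mol too low.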